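`COC(=O)[CH:3]=[N+:6]=[N-:5].Clc1ccc(C[C:2]#[CH:9])cc1`

Five atoms make up the ring in which the bonds change: C3, N6, N5, C2 and C9. What has to be known at the start is simply what is drawn: `COC(=O)[CH:3]=[N+:6]=[N-:5].Clc1ccc(C[C:2]#[CH:9])cc1>>COC(=O)[C@@H:3]1[N:6]=[N:5][C:2](Cc2ccc(Cl)cc2)=[CH:9]1`. As drawn, from left to right, this step is a 1,3-dipolar cycloaddition of a diazo compound to an alkyne. Partner A is `COC(=O)[CH:3]=[N+:6]=[N-:5]`, which bears C3, N5 and N6, and partner B is `[CH:9]#[C:2]Cc1ccc(Cl)cc1`, which bears C2 and C9.

Ask what the drawing settles. Two new bonds form, C3-C9 and N5-C2. C3-N6 drops to a single bond, and C9-C2 is drawn triple on the left and double on the right. N6 carries a formal plus charge and N5 a formal minus charge, and the ring on the right carries neither. Next to the reacting atoms stand the ester group on C3, a hydrogen on C9, and on C2 a methylene that links to the chlorinated benzene ring. The drawing leaves the rest open. Does a single saddle point carry both new bonds? Where does it lie between the two ends? Which partner gives up electrons, and what does the bending cost?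

On the path itself, the path runs in one stage, and the saddle point has a single imaginary frequency of 505i cm-1. How long are the new bonds at that point? The optimised structure has lengths of 2.20 Å for C3-C9 and 2.25 Å for N5-C2 at the transition state. Set beside them are C3-C9 at 1.49 Å at the product end of the path and N5-C2 at 1.44 Å.

Lengths leave a question open: how far has each bond come? Charges are IAO charges and bond orders are Wiberg bond orders in the IAO basis. The bond order of C3-C9 at the transition state, 0.33, and that of N5-C2, 0.29, are about the same, and the two forming bonds have made 29% of their change in bond order on average at the transition state. The pair also has a synchronicity of 0.91 at the transition state. What of the bonds already present? The saddle point shows C3-N6 with a bond order of 1.25 at the transition state, C9-C2 with a bond order of 2.51 and N6-N5 with a bond order of 2.28. Where does this point lie between reactant and product? The transition state is early.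

Which partner gives? At that same point, partner A has given up 0.04 e of charge at the transition state, and partner B has taken up 0.04 e of charge at the transition state. What do the frontier orbitals of the separate molecules say? The gap from the HOMO of partner B to the LUMO of partner A at B3LYP-D3(BJ)/def2-SVP, 4.7 eV, is smaller than the gap from the HOMO of partner A to the LUMO of partner B at B3LYP-D3(BJ)/def2-SVP, 6.1 eV.

Only now the height. How high is the barrier, and does the value hang on the method? Unless something else is named, barriers are counted from the separated molecules and given in free energy (low modes after Grimme, 1 M), in the gas phase, at B3LYP-D3(BJ)/def2-SVP. With the saddle point and the minima on both sides kept as optimised at B3LYP-D3(BJ)/def2-SVP, the barrier in free energy (low modes after Grimme, 1 M) above the separated molecules in the gas phase comes to 28.0 kcal/mol at B3LYP-D3(BJ)/def2-SVP, 31.8 kcal/mol at M06-2X/6-31G(d), 32.9 kcal/mol at ωB97M-V/def2-TZVP and 32.0 kcal/mol at ωB97X-D/def2-SVP.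

What does it cost to bend each partner into shape, and what does their contact return? The electronic distortion energy of partner B at B3LYP-D3(BJ)/def2-SVP in the gas phase, 11.5 kcal/mol, is smaller than that of partner A, 22.5 kcal/mol. The 22.5 kcal/mol of electronic energy to distort partner A, the 11.5 kcal/mol of electronic energy to distort partner B and the electronic interaction energy of -19.7 kcal/mol between them add up to the barrier of 14.3 kcal/mol in electronic energy above the separated molecules at B3LYP-D3(BJ)/def2-SVP in the gas phase.

Where does the step end? The calculation arrives at a reaction energy that comes to -30.5 kcal/mol between the separate, relaxed molecules of the two sides, in free energy (low modes after Grimme, 1 M) at B3LYP-D3(BJ)/def2-SVP in the gas phase.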